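I begin with what the forecaster had. It saw the structures and the bonds that change. It saw no number from the calculation. I take the same view of the step: `[c:1]1([Cl:3])ncc(-c2ccc(cc2)F)cc1Cn1cc(nn1)/C=N/NC(=O)c1ccc(cc1)F.[O-:9][c:4]1ccccc1>>c1(ccc(-c2cn[c:1]([O:9][c:4]3ccccc3)c(Cn3cc(/C=N/NC(=O)c4ccc(F)cc4)nn3)c2)cc1)F.[Cl-:3]`

As drawn, the step is an attack by an anionic nucleophile on a halogen-bearing aromatic carbon.

C1 bears Cl3 and stands next to the ring nitrogen. The phenoxide brings O9, which is bonded to C4. C1-O9 forms and C1-Cl3 breaks. I commit to those two bonds and ask how the forecaster treated them.

The forecaster reasoned that the ring nitrogen was the only activation and that an addition intermediate would be poorly stabilised. It pictured a single concerted transition state for O9 adding and C1-Cl3 stretching. The forecaster judged the phenoxide a weak nucleophile. It expected a transition state late on the addition. C1-O9 should then be well formed but long. C1-Cl3 should be moderately stretched beyond its normal value.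

The barrier needed a further argument. The forecaster argued that the phenoxide would be strongly bound to the hydrazide nitrogen-hydrogen and to the triazole carbon-hydrogen. It reasoned that the anion would have to give up much of that binding to reach C1. It thought this loss would come on top of the intrinsic barrier of a weak nucleophile on a singly activated ring.

Now I turn to the calculation. OrbMol v2 (a neural network potential) yielded both geometries and energies. Barriers count from the two partners' complex, in gas-phase electronic energy. Wiberg bond orders and charges come from GFN2-xTB.

I take the energy of the whole step. The two sides differ by a reaction energy of -29.3 kcal/mol, between the two end minima, where the products remain together as one complex. Next I ask how high the saddle point stands. The step has a 13.8 kcal/mol barrier. The blind guess of 22.0 kcal/mol for the barrier turned out 8.2 kcal/mol too high. Only one starting conformer and arrangement of the partners was followed.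

What of the bond to oxygen? The product has C1-O9 measuring 1.37 Å at the path's end, and the saddle point has C1-O9 at 1.81 Å at the saddle. The forecast of 1.88 Å for C1-O9 ended up 0.07 Å too long. I note a bond order of 0.47 for C1-O9.

I move on to the bond to chlorine. I note a bond order of 0.89 for C1-Cl3. The reactant has C1-Cl3 at 1.76 Å at the path's reactant end, and the saddle point has C1-Cl3 measuring 1.80 Å at the transition state. The guess of 2.10 Å for C1-Cl3 was 0.30 Å too long. The potential was fitted to ωB97M-V/def2-TZVPD. The energy of the saddle point was lowered by three tenths of a kcal/mol, to agree with DFT on steps of this kind.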